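At the reactant end of the path, before any bond has started to change, both molecules are still intact, and the whole step reads `CCOC(=O)[C:3]#[N+:5][S-:8].CC(C)(C)[C:4]#[CH:2]>>CCOC(=O)[c:3]1[n:5][s:8][cH:2][c:4]1C(C)(C)C`. The step drawn here, read from left to right, is a 1,3-dipolar cycloaddition of a nitrile sulfide to an alkyne.

Take the two molecules one at a time. The nitrile sulfide is `CCOC(=O)[C:3]#[N+:5][S-:8]`. Its reacting atoms form a short chain of three: C3, N5 and S8. C3 is joined to N5 by a triple bond, and N5 carries S8 through a single bond. The drawing puts a formal positive charge on N5 and a formal negative charge on S8. C3 bears no hydrogen. Its remaining neighbour is the carbonyl carbon of an ethyl ester group, so the ester sits directly on a reacting atom, with a doubly bonded oxygen and an ethoxy oxygen on that carbonyl carbon.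

The alkyne is `CC(C)(C)[C:4]#[CH:2]`. C2 and C4 are joined by a triple bond. C2 is the terminal carbon and bears one hydrogen, the only hydrogen on any of the five reacting atoms. C4 bears a tert-butyl group, so its neighbour is a carbon carrying three methyl groups.

Now the bonds. Two new bonds form. C3-C4 forms between the ester-bearing carbon of the nitrile sulfide and the tert-butyl-bearing carbon of the alkyne. S8-C2 forms between the sulfur and the alkyne carbon that bears the hydrogen. No bond breaks in the drawing: every pair of atoms joined in the reactants is still joined in the product. C3-N5 and C4-C2, each drawn as a triple bond in the reactants, are drawn as aromatic ring bonds in the product.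

The product is `CCOC(=O)[c:3]1[n:5][s:8][cH:2][c:4]1C(C)(C)C`, an isothiazole. Its five-membered ring runs from C3 to N5, on to S8, on to C2, on to C4 and back to C3. The ethyl ester group stays on C3, the tert-butyl group stays on C4, and the hydrogen stays on C2. The ester and the tert-butyl group therefore stand on neighbouring ring carbons, and the sulfur is bonded to N5 and to C2.

At B3LYP-D3(BJ)/def2-SVP in the gas phase: electronic energies, counted from the complex of the two partners; a bond's progress is the share made of its change in Wiberg bond order between the path's two ends. The barrier comes to 15.3 kcal/mol, the reaction energy to -75.4 kcal/mol. The saddle point has C3-C4 at 2.40 Å (bond order 0.23) and S8-C2 at 2.65 Å (bond order 0.25). 20%: so far, on the mean, the two forming bonds have come at the saddle point; over 205 steps of the class, computed alike, the median is 18%, and the middle eight tenths run from 16% to 20%: this step lies at the upper edge of that span, within a point of its end. Of these steps the half with a reaction energy of -75.4 kcal/mol or under has its saddle points at a median of 17%, the other half at 19%: in this class the bonds have come less far at the saddle points of the more downhill steps; this step is of the more downhill half. Beside two other classes computed alike, from the most downhill on, each with its median reaction energy and the median of how far the bonds have come at its saddle points: this step's class, 205 steps: -75.4 kcal/mol, 18%; a [2+2] cycloaddition of a ketene with an alkene to a cyclobutanone, 53 steps: -28.4 kcal/mol, 41%; an ester pyrolysis (syn elimination of an acid from a carboxylic or carbonic ester), 54 steps: +9.6 kcal/mol, 53%. On a next step of this step's class allow for 2 points to either side of the class's median: eight of ten or more of its steps lie within that; less far the more downhill that next step is. With the geometries unchanged, a better level, ωB97M-V/def2-TZVP, gives this step a reaction energy of -85.1 kcal/mol. At ωB97M-V/def2-TZVP the median reaction energy for this step's class would be about -83 kcal/mol in place of -75.4 kcal/mol.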